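Question: how does `[CH:3]#[N+:4][O-:5]` add to `[CH2:9]=[C:2](Br)C(=O)OC`, what does the transition state look like, and how high is the barrier?

The forecaster thought at once of a cycloaddition in which both new bonds would be made in a single event. As drawn, C3-C9 forms and O5-C2 forms, and the product `COC(=O)[C@@:2]1(Br)[CH2:9][CH:3]=[N:4][O:5]1` holds a ring of five atoms. To fix the names, partner A is `[CH:3]#[N+:4][O-:5]`, which bears C3, N4 and O5, and partner B is `[CH2:9]=[C:2](Br)C(=O)OC`, which bears C2 and C9.

The forecaster reasoned that C9 should be the open and electrophilic end of the double bond, since the ester group and the bromine were thought to pull electrons away from it. It mistook the carbon end of the dipole for its nucleophilic terminus, which in a nitrile oxide is the oxygen, and so reasoned that C3 should reach C9 readily and that contact would be the tighter of the two. C2 carries both the bromine and the ester group. The forecaster argued that O5 would find its approach to C2 harder, so that this distance should stay clearly longer. The forecaster pictured bond orders that would have changed only slightly at the saddle point, and it concluded that the transition state should lie early on the path. For the energy, the forecaster judged that a small dipole adding to such an alkene should be an easy reaction. It expected that unmaking the complex of the two partners would add something to the climb.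

Now the calculation, geometry before energy. The optimised saddle point, in which the reacting atoms form a ring of five atoms and the ester carbonyl group is s-cis to the reacting double bond, has a single imaginary frequency of 435i cm-1. The carbon-carbon contact comes out as C3-C9 measuring 2.11 Å at the transition state. On this length, the forecast of 2.18 Å for C3-C9 is 0.07 Å longer than the calculated value and counts as a hit. The oxygen side of the ring shows O5-C2 measuring 2.52 Å. The forecast of 2.48 Å for O5-C2 is 0.04 Å shorter than the calculated value and counts as a hit. For reference, the closed ring has C3-C9 measuring 1.50 Å at the product end of the path and O5-C2 measuring 1.40 Å.

How far have the bonds come at that point? A word on definitions: bond orders are Wiberg bond orders in the IAO basis and charges are IAO charges, at B3LYP-D3(BJ)/def2-SVP. By that count C3-C9 has made 34% of its change in bond order at the transition state, while O5-C2 has made 15% of its change in bond order. In the same terms, on average the two forming bonds stand at 25% of their change in bond order. The bonds already present in the partners appear as C3-N4 with a bond order of 2.13, C9-C2 with a bond order of 1.58 and N4-O5 with a bond order of 1.46. Regarding the place of the saddle point on the path, the blind forecast that the transition state would be early holds: the saddle point is early.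

What does it cost to get there? The convention comes before the numbers: energies are given in electronic energy at M06-2X/def2-TZVP//B3LYP-D3(BJ)/def2-SVP in the gas phase, unless something else is named, and a barrier is counted from the complex of the two partners. The ring closure ends with a -41.9 kcal/mol reaction energy in electronic energy between the minima at the two ends of the path at M06-2X/def2-TZVP//B3LYP-D3(BJ)/def2-SVP in the gas phase. The saddle point stands at an 18.1 kcal/mol barrier in electronic energy above the complex of the two partners at M06-2X/def2-TZVP//B3LYP-D3(BJ)/def2-SVP in the gas phase. As to the height of the climb, the blind forecast of 12.5 kcal/mol for the barrier in electronic energy above the complex of the two partners at M06-2X/def2-TZVP//B3LYP-D3(BJ)/def2-SVP in the gas phase lies 5.6 kcal/mol under the calculated value.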